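The chloro member, then the trifluoromethyl member: `O=[C:6]1[CH2:5][C:7](Cl)=[CH:8][C@H:4](c2ccccc2)[O:9]1>>O=[C:6]=[O:9].Cl[C:7](=[CH2:5])/[CH:8]=[CH:4]/c1ccccc1` and `O=[C:6]1[CH2:5][C:7](C(F)(F)F)=[CH:8][C@@H:4](c2ccccc2)[O:9]1>>O=[C:6]=[O:9].FC(F)(F)[C:7](=[CH2:5])/[CH:8]=[CH:4]/c1ccccc1`.

Read from left to right, both reactions drawn here are of one class: each is a retro-hetero-Diels-Alder loss of carbon dioxide from a 3,6-dihydro-2-pyranone to a diene.

Same in both: the ring and everything that happens to it. Each reactant is a six-membered ring of five carbons and one oxygen, with a carbonyl oxygen outside the ring and one carbon-carbon double bond inside it. Going round from the carbonyl carbon: C6, then the methylene carbon C5, then C7, then C8, which is double-bonded to C7, then C4, which carries a hydrogen and a phenyl group, then the ring oxygen O9, bonded back to C6.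

Two bonds break, C5-C6 and C4-O9, and no new bond links atoms that were apart. Among the bonds that stay, C5-C7 rises to a double bond, C8-C4 rises to a double bond, O9-C6 rises to a double bond, and C7-C8 drops to a single bond.

The products in both: carbon dioxide, made of C6, O9 and the carbonyl oxygen, and a diene whose chain runs C5, C7, C8, C4, with a methylene end at C5 and the phenyl group on C4.

The one difference is the group on C7: a chlorine atom in the chloro member, a trifluoromethyl group in the trifluoromethyl member. C7 is in neither breaking bond. It is directly bonded to C5, one end of C5-C6. In the diene the group stays on C7, an inner carbon of the chain.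

A gap is called only where it is larger than 1.0 kcal/mol; either member's barrier starts from the reactant at its lowest located minimum; the kind of energy and the medium stay the same throughout: electronic energy, in the gas phase; both levels are asked on one set of geometries, optimised at B3LYP-D3(BJ)/def2-SVP.

At B3LYP/def2-SVP the calculation gives 29.7 kcal/mol for the chloro member and 33.2 kcal/mol for the trifluoromethyl member; between the two lies a gap of 3.5 kcal/mol, the chloro member being the lower.

At B3LYP-D3(BJ)/def2-SVP, the chloro member has a barrier of 29.7 kcal/mol and the trifluoromethyl member one of 33.2 kcal/mol; the chloro member's is the lower by 3.5 kcal/mol.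

The change from B3LYP/def2-SVP to B3LYP-D3(BJ)/def2-SVP moves the chloro member's barrier by 0.0 kcal/mol and the trifluoromethyl member's by 0.0 kcal/mol; the gap, the trifluoromethyl member's barrier less the chloro member's, stays at +3.5 kcal/mol: no move, to the tenth.

With 387 pairs of 306 reactions of this class counted, the same change of level moves a barrier by 0.9 kcal/mol in the median and a pair's gap by 0.4 kcal/mol, sizes without sign; eight of ten gaps move by 1.0 kcal/mol or less; where the gap is called at B3LYP/def2-SVP, in 253 pairs, the order holds at B3LYP-D3(BJ)/def2-SVP in 236, turns in none and is too close to call in 17; this pair is one of those counted.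

Turning to a further pair of the class, what the gap is at B3LYP/def2-SVP serves as the estimate at B3LYP-D3(BJ)/def2-SVP, and 1.0 kcal/mol is what eight of ten keep within; a single barrier is another matter: its median move, 0.9 kcal/mol, is at least twice the gap's, 0.4 kcal/mol; these numbers leave aside how near either level comes to the truth.

Worked on this pair: a move of 0.0 kcal/mol, within the 1.0 kcal/mol that eight of ten keep; the chloro member has the lower barrier at B3LYP/def2-SVP and at B3LYP-D3(BJ)/def2-SVP alike: the order holds.

How often such an estimate holds was counted on some computed cases of the class; for further cases it may hold less often.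

The barriers are better taken from ωB97M-V/def2-TZVP, which on the same geometries gives 37.0 kcal/mol for the chloro member and 41.2 kcal/mol for the trifluoromethyl member.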